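Bonds to track in `[BH3-:6][NH3+:9].CC(=O)N(C)C[C:3](C)=[O:2]>>[BH2:6][NH2:9].CC(=O)N(C)C[C@H:3](C)[OH:2]`: H9-O2 and H6-C3 form, H9-N9 and B6-H6 break, and C3-O2 drops to a single bond. So one hydrogen travels from boron to the carbonyl carbon C3, and the other travels from nitrogen to the carbonyl oxygen O2. The amide carbonyl at the far end of the second molecule stands outside this list of bonds. On the left, B6 carries a formal minus charge and N9 a formal plus charge; on the right, both formal charges are gone, and C3 has become a stereocentre bearing hydrogen, hydroxyl, methyl and the methylene group.

The step drawn here, read from left to right, is a transfer of two hydrogens from an amine borane to a carbonyl group.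

Two things are open. How high is the saddle point between these two sides? And how far does that one figure move when the kind of energy behind it changes?

Convention for these notes: unless something else is named, an energy here is an electronic energy at ωB97M-V/def2-TZVP on geometries from B3LYP-D3(BJ)/def2-SVP in the gas phase, and a barrier is counted from the separated molecules. The starting figure is a barrier in electronic energy above the separated molecules at ωB97M-V/def2-TZVP//B3LYP-D3(BJ)/def2-SVP in the gas phase that comes to 5.9 kcal/mol.

Now go through the kinds of energy one at a time, beginning with zero-point energy. With this term included, the calculation arrives at a barrier in electronic energy with zero-point energy above the separated molecules at ωB97M-V/def2-TZVP//B3LYP-D3(BJ)/def2-SVP in the gas phase that comes to 6.2 kcal/mol.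

The enthalpy of activation is the enthalpy of the transition state minus that of the reactants. For this step, the calculation has a barrier in enthalpy above the separated molecules at ωB97M-V/def2-TZVP//B3LYP-D3(BJ)/def2-SVP in the gas phase that comes to 4.7 kcal/mol. Going from electronic energy to enthalpy at B3LYP-D3(BJ)/def2-SVP in the gas phase lowers the barrier, counted from the separated molecules, by 1.2 kcal/mol.

Then free energy, starting with the harmonic version. Here the climb comes out as a barrier in free energy (harmonic, 1 atm) above the separated molecules at ωB97M-V/def2-TZVP//B3LYP-D3(BJ)/def2-SVP in the gas phase that comes to 19.5 kcal/mol.

The treatment of low modes is the next thing to change. Once they are handled separately, the step shows a barrier in free energy (low modes after Grimme, 1 atm) above the separated molecules at ωB97M-V/def2-TZVP//B3LYP-D3(BJ)/def2-SVP in the gas phase that comes to 19.1 kcal/mol.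

The last item on my list is the standard state, and both free-energy versions need a note. The harmonic one stands at a barrier in free energy (harmonic, 1 M) above the separated molecules at ωB97M-V/def2-TZVP//B3LYP-D3(BJ)/def2-SVP in the gas phase that comes to 17.6 kcal/mol. The low-mode one stands at a barrier in free energy (low modes after Grimme, 1 M) above the separated molecules at ωB97M-V/def2-TZVP//B3LYP-D3(BJ)/def2-SVP in the gas phase that comes to 17.2 kcal/mol.

Where does the step lead once the hydrogens have arrived? The path ends on a -15.5 kcal/mol reaction energy in electronic energy between the minima at the two ends of the path at ωB97M-V/def2-TZVP//B3LYP-D3(BJ)/def2-SVP in the gas phase. Beside it stands a -13.9 kcal/mol reaction energy in electronic energy between the minima at the two ends of the path at B3LYP-D3(BJ)/def2-SVP in the gas phase.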